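Question: how high is the barrier of the step `C/[N+:7]([CH2-:1])=[CH:8]\C.CC(=O)OCC[C:3]#[CH:6]>>CC(=O)OCC[C:3]1=[CH:6][CH2:1][N:7](C)[C@H:8]1C`, and what does its transition state look like?

The forecaster thought that a dipole with only a methyl on N7 and a methyl on C8 would be unstabilized and very electron-rich, with a high-lying filled orbital. As drawn, from left to right, this step is a 1,3-dipolar cycloaddition of an azomethine ylide to an alkyne. Of the two reacting molecules, partner A is `[CH2-:1]/[N+:7](C)=[CH:8]/C`, which bears C1, N7 and C8, and partner B is `[CH:6]#[C:3]CCOC(C)=O`, which bears C3 and C6. In partner A, N7 carries a methyl group and stands between the methylene end C1 and C8, and C8 carries a methyl group and a hydrogen. In partner B, C6 is the terminal alkyne carbon, and C3 carries a chain of two methylene units that ends in the ester group. Two new bonds form, C8-C3 and C1-C6, and a ring of five atoms closes around N7. C8-N7 drops to a single bond, and C3 and C6 remain joined by a double bond.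

The forecaster reasoned that the ester group of partner B would be too remote to conjugate with the triple bond, and that the alkyne would be essentially unactivated. The step should then run on partner A donating into the empty orbital of partner B, across a gap expected to be moderate. The barrier should be governed by that gap.

For the two forming bonds, the forecaster reasoned that C1 would be the more nucleophilic terminus and that its pairing with the unsubstituted C6 would meet no obstruction. C1-C6 should therefore be the shorter forming bond at the transition state. C8-C3 should be the longer one, with a methyl on C8 and the chain on C3. Two new single bonds would replace one pi bond and a dipole, so the step was expected to release much energy, and the transition state should be early and reactant-like with both forming bonds still long.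

The frontier orbitals come next: the calculation places the HOMO of partner A at -3.9 eV at B3LYP-D3(BJ)/def2-SVP and the LUMO of partner B at 0.1 eV at B3LYP-D3(BJ)/def2-SVP. The gap from the HOMO of partner B to the LUMO of partner A at B3LYP-D3(BJ)/def2-SVP, 7.5 eV, is larger than the gap from the HOMO of partner A to the LUMO of partner B at B3LYP-D3(BJ)/def2-SVP, 4.0 eV.

For the energies, the level is ωB97M-V/def2-TZVP//B3LYP-D3(BJ)/def2-SVP in the gas phase, the energies are given in electronic energy and a barrier is counted from the separated molecules, unless something else is named. The calculation gives a barrier of 5.5 kcal/mol at ωB97M-V/def2-TZVP//B3LYP-D3(BJ)/def2-SVP in the gas phase, in electronic energy, above the complex of the two partners. Its counterpart for the same saddle point is a barrier of -1.6 kcal/mol at ωB97M-V/def2-TZVP//B3LYP-D3(BJ)/def2-SVP in the gas phase, in electronic energy, above the separated molecules. The blind forecast of 13.0 kcal/mol for the barrier in electronic energy above the separated molecules at ωB97M-V/def2-TZVP//B3LYP-D3(BJ)/def2-SVP in the gas phase came out 14.6 kcal/mol too high. The minus sign means that the saddle point lies below the separated molecules, which first bind to a complex 7.1 kcal/mol below them. The step as a whole carries a reaction energy of -92.3 kcal/mol at ωB97M-V/def2-TZVP//B3LYP-D3(BJ)/def2-SVP in the gas phase, in electronic energy, between the separate, relaxed molecules of the two sides.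

The saddle point of this step has a single imaginary frequency of 221i cm-1. On the bond between C8 and C3, the optimised structure has a C8-C3 distance of 2.60 Å at the transition state. The forecast of 2.45 Å for C8-C3 came out 0.15 Å too short, which counts as a hit. The partner bond in the ring shows a C1-C6 distance of 2.55 Å. The forecast of 2.25 Å for C1-C6 came out 0.30 Å too short. C1-C6 at the transition state, 2.55 Å, is shorter than C8-C3, 2.60 Å. For scale, the product end of the path has a C8-C3 distance of 1.53 Å at the product end of the path and a C1-C6 distance of 1.51 Å.

Now the bonding at the saddle point, where the bond orders are of Wiberg's kind, in the IAO basis and the charges are IAO charges, at B3LYP-D3(BJ)/def2-SVP. The two new bonds stand at a C8-C3 bond order of 0.16 at the transition state and a C1-C6 bond order of 0.18. The bonds already present in the partners show a C8-N7 bond order of 1.35, a C3-C6 bond order of 2.68 and a C1-N7 bond order of 1.33. The two forming bonds have made 17% of their change in bond order on average, and the calculation has a synchronicity of 0.94 at the transition state. At the transition state, C1-C6 and C8-C3 are about equally far along. The blind forecast that the transition state would be early holds: the transition state is early.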